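How high a barrier stands between an aryl radical and the allyl group tethered beside it? The step as drawn is `CC(C)([C@@H]1CC[C@@](c2[c:9]c(OC[CH:2]=[CH2:1])c(cc2)C)(O1)C)O>>O1[C@@](c2[c:9]3c(OC[C@H:2]3[CH2:1])c(C)cc2)(C)CC[C@H]1C(C)(C)O`. In kind, the step is an attack of an aryl radical on an allyl group that makes a five-membered ring.

Start with the atoms. The radical sits on C9, a ring carbon that carries no hydrogen. One neighbour of C9 is the ring carbon bearing the oxygen of the allyl group. The other neighbour bears the oxygen-containing five-membered ring through its methyl-substituted carbon. From the oxygen, a methylene group leads to C2, and C2 is double-bonded to C1, the terminal methylene group. One new bond is drawn: C2-C9 forms. C1-C2 turns into a single bond, and the product carries its unpaired electron on C1. The drawn product has a new five-membered ring fused to the benzene ring.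

That leaves three questions. How close do C2 and C9 come at the saddle point? How much has C1-C2 stretched there? And what does the closure cost?

For the double bond, the computation finds C1-C2 at 1.32 Å in the path's first minimum. The computed saddle geometry has a C2-C9 separation of 2.30 Å at the saddle point and C1-C2 measuring 1.35 Å at the saddle point. For the finished bonds, the optimised structure has C2-C9 of length 1.52 Å at the product end and C1-C2 measuring 1.49 Å at the path's end.

Now the energies: the zero is the reactant-side minimum, with gas-phase free energy (298 K and 1 atm, Grimme's treatment of low modes). A neural network potential named OrbMol v2 supplied both geometries and energies. The closure faces a 4.4 kcal/mol barrier. The step comes with a -30.3 kcal/mol reaction energy between the two end minima. One starting conformer underlies the barrier. The potential was trained to match ωB97M-V/def2-TZVPD.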